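I start at the reactant end of the path, where no bond has started to change. The reaction as drawn is `CC(=O)O[C:7]1=[CH:5][C@@H:3](C)[N:9]=[N:2][CH2:8]1>>CC(=O)O[C:7](/[CH:5]=[CH:3]\C)=[CH2:8].[N:9]#[N:2]`. As drawn, from left to right, this step is a retro-Diels-Alder loss of dinitrogen from a 3,6-dihydropyridazine to a diene.

I read the reactant. It holds one ring of six atoms and one ester group outside that ring. Going round the ring I meet C7, C5, C3, N9, N2 and C8, and then C7 again. C7 carries the ester group through its oxygen. C7 and C5 share the ring's carbon-carbon double bond. N9 and N2 share the nitrogen-nitrogen double bond. C3 bears a methyl group and one hydrogen, and the drawing fixes its configuration. C8 is a methylene group.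

Now the product side. N2 and N9 leave as dinitrogen, joined by a triple bond. The rest is an open chain. C8 is now a methylene end, C7 still carries the ester group, and C3 still carries the methyl group.

I can write my list. C3-N9 breaks. C8-N2 breaks. C3-C5 rises to a double bond. C7-C8 rises to a double bond. C5-C7 drops to a single bond. That settles what changes. It leaves three things open. How high is the barrier? Where does the transition state lie? Do the two carbon-nitrogen bonds change together or one after the other?

To answer I need energies and a measure of each bond. Energies are given in electronic energy at B3LYP-D3(BJ)/def2-SVP in the gas phase, unless something else is named, and a barrier is counted from the minimum at the reactant end of the path. For the bonds, bond orders are Wiberg bond orders in the IAO basis and charges are IAO charges.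

I walk up the path now. The two pairs of atoms to watch are C3 with N9 and C8 with N2. At 26% of the stretch of the path in which the bonds change the electronic energy at B3LYP-D3(BJ)/def2-SVP in the gas phase is 12.2 kcal/mol above the minimum at the reactant end of the path, with C3-N9 at 1.77 Å (bond order 0.66), C8-N2 at 1.81 Å (0.65).

The top of the climb comes next. Where does the transition state lie? The transition state comes at 32% of the stretch of the path in which the bonds change. I look at the same two pairs of atoms there. At 32% of the stretch of the path in which the bonds change the electronic energy at B3LYP-D3(BJ)/def2-SVP in the gas phase is 13.0 kcal/mol above the minimum at the reactant end of the path, with C3-N9 at 1.84 Å (bond order 0.57), C8-N2 at 1.88 Å (0.56). How do the two bonds stand against each other at this point? C8-N2 and C3-N9 are about equally far along at the transition state. And where does the transition state sit by the bond changes as a whole? Judged by how far the bond changes have come, the transition state is central.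

The height is my next number. The climb comes out as a 13.0 kcal/mol barrier in electronic energy above the minimum at the reactant end of the path at B3LYP-D3(BJ)/def2-SVP in the gas phase. Right beside it stands a 16.5 kcal/mol barrier in electronic energy above the minimum at the reactant end of the path at ωB97M-V/def2-TZVP//B3LYP-D3(BJ)/def2-SVP in the gas phase.

Now the question of order. Do the two bonds keep pace over the whole stretch? Along the path C8-N2 and C3-N9 change together. I check each bond on its own, at the middle of its change. C8-N2 reaches half of its change at 37% of the stretch of the path in which the bonds change, and C3-N9 reaches half of its change at 39% of that stretch. How many stages does the path have? The path runs in one stage.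

I go on to the last point I want, and I ask what is left of the two carbon-nitrogen bonds there. At 99% of the stretch of the path in which the bonds change the electronic energy at B3LYP-D3(BJ)/def2-SVP in the gas phase is 17.2 kcal/mol below the minimum at the reactant end of the path, with C3-N9 at 2.52 Å (bond order 0.05), C8-N2 at 2.49 Å (0.06). The point at 99% of that stretch is not the path's end: its energy stands 14.0 kcal/mol above the minimum at the product end of the path. The calculation gives a -31.2 kcal/mol reaction energy in electronic energy between the minima at the two ends of the path at B3LYP-D3(BJ)/def2-SVP in the gas phase.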